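What bonds change in this step, and what does each side of it look like?

Start from the groups in the drawing: `F[C:7](=[CH2:8])[N-:1][N+:3]#[C:6]c1ccccc1>>F[C:7]1=[N:1][N:3]=[C:6](c2ccccc2)[CH2:8]1`. A fluorine sits on C7, a phenyl group sits on C6, and C8 is a methylene end with two hydrogens. The step drawn here, read from left to right, is a 1,5-electrocyclisation of an N-vinyl nitrile imine.

On the left stands one open chain: C8 is doubly bonded to C7, C7 is singly bonded to N1, N1 is singly bonded to N3, and N3 is triply bonded to C6. This molecule carries two formal charges on neighbouring atoms, minus on N1 and plus on N3. C6 and C8 stand at the two ends of the chain.

On the right stands a neutral five-membered ring, built from C7, N1, N3, C6 and C8, with no formal charge on any atom. The new bond is C6-C8, which joins the carbon bearing the phenyl group to the methylene carbon and closes the ring. C7-C8 drops to a single bond. N1-C7 rises to a double bond. C6-N3, drawn triple on the left, is drawn double on the right.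

All energies are electronic energies in the gas phase; by reaction energy is meant the difference between the reactant and the product, each at its lowest located minimum; one set of geometries, optimised at B3LYP-D3(BJ)/def2-SVP, serves both levels. This step's reaction energy reads -42.0 kcal/mol at M06-2X/def2-TZVP and -48.4 kcal/mol at ωB97M-V/def2-TZVP; the shift is -6.4 kcal/mol. In this class, with 133 steps counted, the median shift is -5.8 kcal/mol and eight of ten fall between -6.5 kcal/mol and -5.1 kcal/mol; this step, one of those counted, lies inside that span. On a further step of the class, the class's rule gives its reaction energy at ωB97M-V/def2-TZVP as the one at M06-2X/def2-TZVP less 5.8 kcal/mol; the margin is 0.7 kcal/mol (how far the span above reaches from its median); such a margin covers the move from one level to the other and says nothing of the error left at the second. On this step: -42.0 kcal/mol less 5.8 kcal/mol gives -47.8 kcal/mol; the value computed at ωB97M-V/def2-TZVP is -48.4 kcal/mol, 0.6 kcal/mol away, inside the margin.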